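`Br[C:2]#[N+:6][O-:5].O=C1CCC[CH:4]=[C:7]1Cl`

A bromine atom sits on C2 of `Br[C:2]#[N+:6][O-:5]`, at one end of the chain C2, N6, O5. C2 is triple-bonded to N6, which carries a formal positive charge, and O5, singly bonded to N6, carries a formal negative charge. Bromine is the one substituent on this chain. In `O=C1CCC[CH:4]=[C:7]1Cl` the ring double bond joins C4 and C7. Chlorine sits on C7, and the other neighbour of C7 is the carbonyl carbon, so the chlorine-bearing alkene carbon stands directly beside the ketone group. C4 carries one hydrogen, and its other neighbour is a methylene carbon. The six-membered ring is completed by three methylene carbons in a row between C4 and the carbonyl carbon.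

The two molecules meet at the ends of the chain. The new bond C2-C4 forms between the bromine-bearing carbon and the hydrogen-bearing alkene carbon, and the new bond O5-C7 forms between the oxygen and the chlorine-bearing alkene carbon. In the same step, C2-N6 drops to a double bond and C4-C7 drops to a single bond. Nothing leaves: every atom of both molecules reappears in `O=C1CCC[C@H:4]2[C:2](Br)=[N:6][O:5][C@@:7]12Cl`.

That product has two rings sharing C4 and C7. One is the original six-membered carbon ring, with its ketone group intact. The other is a new five-membered ring that runs through C4, C2, N6, O5 and C7: three carbons, one nitrogen, one oxygen. Bromine stays on C2, which is now a ring carbon. Chlorine stays on C7, which now bears O5, C4 and the carbonyl carbon as well, and so has no hydrogen. The hydrogen stays on C4, whose neighbours are C2, C7 and a methylene carbon. C4 and C7 are both drawn as stereocentres in the product.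

As drawn, this reaction is a 1,3-dipolar cycloaddition of a nitrile oxide to an alkene; a card of that class is counted over 51 such reactions that we have computed ourselves, each with a path that joins its two ends; all of them pair a nitrile oxide with a cyclic enone, and vary in the group on the nitrile oxide's carbon and in the group on the double-bond carbon beside the carbonyl carbon of the cyclohexenone. The level is ωB97M-V/def2-TZVP//B3LYP-D3(BJ)/def2-SVP in the gas phase, the energies are electronic, and a barrier counts from the separated molecules. From 8.6 kcal/mol to 14.5 kcal/mol run the middle eight tenths of the card's barriers; the median of all is 12.2 kcal/mol. With each member left out in turn, the median of the others misses its barrier by 2.0 kcal/mol on the mean and comes within two kcal/mol for 57% of them. This reaction's own estimate, made without it, is 12.2 kcal/mol. The barrier from the calculation itself is 11.8 kcal/mol. This barrier lies inside the span in which eight of ten of the card's barriers lie. The estimate came out 0.4 kcal/mol too high, a miss smaller than the card's mean error of 2.0 kcal/mol. At the saddle point, for C2-C4 eight of ten of the card's reactions have 2.12 Å to 2.28 Å, the card estimates 2.21 Å, and the calculation gives 2.15 Å; for O5-C7 eight of ten of the card's reactions have 2.20 Å to 2.56 Å, the card estimates 2.31 Å, and the calculation gives 2.48 Å. As judged by how far its bonds have changed, the saddle point is early.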